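`COC(=O)[C:6]1=[CH:5]C[CH:2]=[CH:9]1.FC(F)C[CH:1]=[O:3]`

The varied group sits on C6 of a cyclopentadiene ring: methoxycarbonyl in `COC(=O)[C:6]1=[CH:5]C[CH:2]=[CH:9]1.FC(F)C[CH:1]=[O:3]>>COC(=O)[C:6]1=[CH:9][C@H:2]2C[C@@H:5]1[C@@H:1](CC(F)F)[O:3]2`, methyl in `C[C:6]1=[CH:5]C[CH:2]=[CH:9]1.FC(F)C[CH:1]=[O:3]>>C[C:6]1=[CH:9][C@H:2]2C[C@@H:5]1[C@@H:1](CC(F)F)[O:3]2`. The partner is the same in both, the aldehyde `[O:3]=[CH:1]CC(F)F`, and it reacts through C1 and O3. Two bonds form: C5-C1 and C2-O3. C5 and C2 are the two ends of the diene. C6 forms no new bond, but it is joined directly to C5, so the change stands next to a reacting atom, not on one. Reading across the drawing, C5-C6, C9-C2 and C1-O3 each drop to a single bond, and C6-C9 rises to a double bond.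

The forecaster reasoned that the diene would supply the electrons and that the carbonyl carbon C1 would take them up. A methyl group on C6 should push density into the diene and raise it at C5, which should make C5 a better nucleophile toward C1. An ester group on C6 should do the opposite, withdrawing density and depleting the attacking end. The forecaster concluded that the methyl member would have the lower barrier, and it guessed how wide the gap would be.

The setting, unless another is named: electronic energy, ωB97M-V/def2-TZVP//B3LYP-D3(BJ)/def2-SVP, the gas phase, with a barrier measured from the separated molecules. The blind forecast that the methyl member would have the lower barrier holds: the barrier in electronic energy above the separated molecules at ωB97M-V/def2-TZVP//B3LYP-D3(BJ)/def2-SVP in the gas phase for the methyl member, 16.5 kcal/mol, is lower than that for the methoxycarbonyl member, 18.6 kcal/mol. On the width of the gap, the blind forecast of 2.5 kcal/mol for the gap by which the methyl member would lie below the other, both barriers taken in electronic energy above the separated molecules at ωB97M-V/def2-TZVP//B3LYP-D3(BJ)/def2-SVP in the gas phase, came out 0.4 kcal/mol too large, which counts as a hit. In the calculation, the barrier in electronic energy above the separated molecules at ωB97M-V/def2-TZVP//B3LYP-D3(BJ)/def2-SVP in the gas phase of the methoxycarbonyl member lies 2.1 kcal/mol above that of the methyl member.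

Now the two transition states. The charges are IAO charges and the bond orders are of Wiberg's kind, in the IAO basis, at B3LYP-D3(BJ)/def2-SVP. The bond to ask about is C5-C1, closing on the atom beside C6, then C2-O3 at the other end of the diene. At the transition state of the methyl member, C2-O3 is less advanced than C5-C1, and C5-C1 is further along than C2-O3 at the transition state of the methoxycarbonyl member. Along the path, the transition state is central in both members. Across the reacting atoms, the two members are about the same in the C5-C1 distance, the C2-O3 distance, the charge on C2, the charge on C1 and the charge on O3, all at the transition state. Turning to the atom beside the varied group, the charge on C5 at the transition state of the methyl member, -0.15 e, is more negative than that at the transition state of the methoxycarbonyl member, -0.12 e.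

Now where the step ends: the reaction energy in electronic energy between the separate, relaxed molecules of the two sides at ωB97M-V/def2-TZVP//B3LYP-D3(BJ)/def2-SVP in the gas phase for the methyl member, -14.8 kcal/mol, and that for the methoxycarbonyl member, -15.3 kcal/mol, are about the same. One last check on the barriers: the barrier in electronic energy above the separated molecules at B3LYP-D3(BJ)/def2-SVP in the gas phase for the methyl member, 13.3 kcal/mol, and that for the methoxycarbonyl member, 12.8 kcal/mol, are about the same.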